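`N#[C:2][CH:3](N)/[C:6](N)=[N:5]/N`

A: The bonds come before anything else. N5-C2 forms and C3-C2 breaks. That is the whole change in connectivity as drawn in `N#[C:2][CH:3](N)/[C:6](N)=[N:5]/N>>N#[C:2][N:5](N)/[C:6](N)=[CH:3]\N`: the cyano group leaves the carbon C3 and ends up on the nitrogen N5.

B: Let me check the connectivity. In the reactant `N#[C:2][CH:3](N)/[C:6](N)=[N:5]/N`, C3 carries the cyano carbon C2, an amino group and a hydrogen, and it is joined to C6. C6 carries its own amino group and is double-bonded to N5, which bears a further amino group.

A: Yes. And in the product `N#[C:2][N:5](N)/[C:6](N)=[CH:3]\N` the double bond has moved. C3-C6 rises to a double bond, and C6-N5 drops to a single bond. C2 keeps its triple bond to the terminal nitrogen throughout.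

B: So C2 travels from one end of the C3, C6, N5 chain to the other. What ring do the reacting atoms make on the way?

A: A ring of four atoms at the transition state: C2, C3, C6 and N5.

B: Then my questions. How do the lengths of N5-C2 and C3-C2 stand in the middle of the path? Where does the transition state lie? How high is it? And is there any stop on the way?

A: Two conventions, then the path. On bonding, by bond order is meant the Wiberg bond order in the IAO basis, by charge the IAO charge. On energies, unless something else is named, an energy here is an electronic energy at B3LYP-D3(BJ)/def2-SVP in the gas phase, and a barrier is counted from the minimum at the reactant end of the path.

B: Fine. Begin with the stop.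

A: The path has a single stage.

B: Then go to the middle and look at C2, which has two partners to answer to there.

A: In the calculation, 50% into the stretch of the path in which the bonds change, the electronic energy at B3LYP-D3(BJ)/def2-SVP in the gas phase stands at 51.7 kcal/mol above the minimum at the reactant end of the path; N5-C2 is 1.57 Å long (bond order 0.66), C3-C2 is 1.68 Å long (0.78).

B: And for each bond alone, where is its own midpoint of change?

A: For the new bond, N5-C2 is half changed at 46% of the stretch of the path in which the bonds change. For the old one, C3-C2 is half changed at 65% of that stretch.

B: I will leave those two statements side by side. Now the top of the path. Where is it?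

A: The computed path says that the transition state lies at 68% of that stretch. In addition, judged by how far the bond changes have come, the transition state is late.

B: How high, then?

A: The path's own level yields a 57.5 kcal/mol barrier in electronic energy above the minimum at the reactant end of the path at B3LYP-D3(BJ)/def2-SVP in the gas phase. Single points on the same geometries yield a 62.6 kcal/mol barrier in electronic energy above the minimum at the reactant end of the path at ωB97M-V/def2-TZVP//B3LYP-D3(BJ)/def2-SVP in the gas phase.

B: What remains is the product end of the stretch. I want to see how C2 stands toward N5 and toward C3 there, and what the energy is at that point.

A: At that end, 99% into the stretch of the path in which the bonds change, the electronic energy at B3LYP-D3(BJ)/def2-SVP in the gas phase stands at 40.2 kcal/mol above the minimum at the reactant end of the path; N5-C2 is 1.35 Å long (bond order 1.12), C3-C2 is 2.49 Å long (0.05).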